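Study note, reading the groups on the reacting atoms as drawn. The nitrile imine `C[N-:3][N+:1]#[C:7]C(F)(F)F` has a methyl group on N3 and a trifluoromethyl group on C7, with N1 between them; N3 carries the formal minus charge and N1 the formal plus. The other molecule, `C[C@@H](C(F)(F)F)[CH:8]=[O:4]`, is an aldehyde with C8 as its carbonyl carbon, and the carbon next to C8 is a stereocentre carrying a methyl group and a trifluoromethyl group. On the product side stands one molecule, `C[C@@H](C(F)(F)F)[C@H:8]1[N:3](C)[N:1]=[C:7](C(F)(F)F)[O:4]1`. The step drawn here, read from left to right, is a 1,3-dipolar cycloaddition of a nitrile imine to a carbonyl group.

Now the bonds. C7-O4 forms: the carbon with the trifluoromethyl group takes the aldehyde oxygen. N3-C8 forms: the nitrogen with the methyl group takes the aldehyde carbon. What disappears as drawn is one bond out of a multiple bond, in two places. C7-N1, triple in the nitrile imine, is a double bond in the product, and O4-C8 drops to a single bond. The formal charges on N3 and N1 are gone, and the product is drawn neutral at every atom. The product's ring has five members: one oxygen, two nitrogens and two carbons. C8 has a drawn configuration in the product, which the aldehyde carbon lacks, so the product holds two adjacent stereocentres.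

Throughout this class two molecules become one; the two reaction energies told here are taken between the separate, relaxed molecules of the two sides, as the product side's energy less the reactant side's; a single level serves throughout, B3LYP-D3(BJ)/def2-SVP in the gas phase, for geometries and harmonic frequencies too. The electronic reaction energy of this step, -55.6 kcal/mol, becomes -50.8 kcal/mol with zero-point energy: the correction amounts to +4.8 kcal/mol. The correction is a change in zero-point energy, the energy that every vibration keeps even at absolute zero: two molecules end as one, so free motion has turned into further vibrations, and the product side holds more zero-point energy. Over 22,029 computed steps of every class in which two molecules become one (up to 28 non-hydrogen atoms), +4.5 kcal/mol is the median correction, and from +3.4 kcal/mol to +5.6 kcal/mol lie four in five; a step of an unknown class can go by this: add 4.5 kcal/mol to its electronic reaction energy, give or take 1.1 kcal/mol. That count is mostly of cycloadditions, though, and a whole class of any kind can lie outside its margin. Within the class, over 67 counted steps, the correction has its median at +5.2 kcal/mol; +4.2 kcal/mol to +6.3 kcal/mol holds four of five; the step told here stands inside that range. For a further step of the class: add 5.2 kcal/mol to its electronic reaction energy to obtain the one with zero-point energy; margin 1.1 kcal/mol, as far as that range reaches from the median; the margins told here describe the correction's spread, not the reaction energy's accuracy. Here the rule by the count of molecules yields -51.1 kcal/mol and the calculation -50.8 kcal/mol: a gap of 0.3 kcal/mol, inside that rule's margin of 1.1 kcal/mol. The class's rule, worked likewise: -55.6 kcal/mol plus 5.2 kcal/mol gives -50.4 kcal/mol, 0.4 kcal/mol from the computed -50.8 kcal/mol, inside the class's margin of 1.1 kcal/mol; of the two the rule by the count of molecules lands nearer.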